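Start with the drawn structure, `O=[C:2]1[CH2:6][C:5](Br)=[CH:3][C@@H:9](c2ccccc2)[O:7]1`, and ask what sits on the atoms that must react. The ring of this lactone has six members. C2 is the carbonyl carbon, bonded to the ring oxygen O7 and to the methylene C6. Beside C6 stands C5, which carries the bromine and is double-bonded to C3. C3 is joined to C9, and C9 carries the phenyl group, one hydrogen and O7.

What has to happen to this ring? The reaction in view is `O=[C:2]1[CH2:6][C:5](Br)=[CH:3][C@@H:9](c2ccccc2)[O:7]1>>O=[C:2]=[O:7].Br[C:5](=[CH2:6])/[CH:3]=[CH:9]/c1ccccc1`. C6-C2 breaks and C9-O7 breaks. C2 and O7 leave as carbon dioxide, along with the carbonyl oxygen, and C2-O7 rises to a double bond. A chain of four carbons stays behind: C6-C5 rises to a double bond, C3-C9 rises to a double bond, and C5-C3 drops to a single bond. The bromine stays on C5 and the phenyl group stays on C9.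

Where, then, is the fork? Each path changes this very list of bonds, starting from one reactant. The paths are named for the arrangement about C3-C9: the E-alkene path ends in `C=C(Br)/C=C/c1ccccc1` and the Z-alkene path ends in `C=C(Br)/C=C\c1ccccc1`, each beside carbon dioxide.

What might tell the two apart before any number is known? The forecaster reasoned that the only difference would be the direction the phenyl group on C9 takes as that carbon flattens. On the E-alkene path the phenyl group should stay clear of the departing carbon dioxide and of the bromine on C5. On the Z-alkene path it should swing toward the inner side of the forming diene and meet C5 and C6. The forecaster expected that conjugation of the phenyl ring with the new double bond would also develop less readily in the cis arrangement. The forecaster reasoned that both effects would raise the Z-alkene transition state. The forecaster judged that this penalty would be eased a little because the bonds would still be partly formed. The forecaster judged that the E-alkene path would have the lower barrier, and it guessed a definite gap between the two barriers.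

For the energies, the level is ωB97M-V/def2-TZVP//B3LYP-D3(BJ)/def2-SVP in the gas phase and the energies are given in electronic energy, unless something else is named; a barrier is counted from the reactant at its lowest located minimum. The blind forecast that the E-alkene path would have the lower barrier holds: the barrier in electronic energy above the reactant at its lowest located minimum at ωB97M-V/def2-TZVP//B3LYP-D3(BJ)/def2-SVP in the gas phase on the E-alkene path, 37.6 kcal/mol, is lower than that on the Z-alkene path, 44.8 kcal/mol. As to the size of the gap, the blind forecast of 3.5 kcal/mol for the gap by which the E-alkene path would lie below the other, both barriers taken in electronic energy above the reactant at its lowest located minimum at ωB97M-V/def2-TZVP//B3LYP-D3(BJ)/def2-SVP in the gas phase, came out 3.7 kcal/mol too small. Set side by side, the barrier in electronic energy above the reactant at its lowest located minimum at ωB97M-V/def2-TZVP//B3LYP-D3(BJ)/def2-SVP in the gas phase of the Z-alkene path lies 7.2 kcal/mol above that of the E-alkene path. The E-alkene path is favoured over the Z-alkene path, of the paths computed.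

What do the two saddle points look like? Bond orders are Wiberg bond orders in the IAO basis, at B3LYP-D3(BJ)/def2-SVP. Take the E-alkene path: the optimised structure has C6-C2 at 1.71 Å and C9-O7 at 2.24 Å at the E-alkene transition state. How far has each bond come there? C6-C2 stands at 28% of its change in bond order, and C9-O7 stands at 74% of its change in bond order. On the order of the two bonds, C9-O7 is further along than C6-C2 at the E-alkene transition state.

The Z-alkene path faces the same questions. Its saddle point has C6-C2 at 1.76 Å and C9-O7 at 2.28 Å at the Z-alkene transition state. C6-C2 stands at 35% of its change in bond order, and C9-O7 stands at 77% of its change in bond order. Here too the two bonds can be ranked: at the Z-alkene transition state, C6-C2 is less advanced than C9-O7.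

Where along the path do these structures stand? The transition state is central in both paths.

What can be named bond by bond between the two structures? For the bond to the carbonyl carbon, C6-C2 at the Z-alkene transition state, 1.76 Å, is longer than that bond at the E-alkene transition state, 1.71 Å, and the share of its change in bond order that C6-C2 has made at the Z-alkene transition state, 35%, is larger than that at the E-alkene transition state, 28%. For the bond to the ring oxygen, C9-O7 at the E-alkene transition state, 2.24 Å, is shorter than that bond at the Z-alkene transition state, 2.28 Å, and the share of its change in bond order that C9-O7 has made at the E-alkene transition state, 74%, and that at the Z-alkene transition state, 77%, are about the same.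

Do the two ends of the paths differ as well? The reaction energy in electronic energy between the separate, relaxed molecules of the two sides at ωB97M-V/def2-TZVP//B3LYP-D3(BJ)/def2-SVP in the gas phase on the E-alkene path, -1.3 kcal/mol, is lower than that on the Z-alkene path, 3.1 kcal/mol.

How far does the comparison of barriers hang on the level of theory? The barrier in electronic energy above the reactant at its lowest located minimum at B3LYP-D3(BJ)/def2-SVP in the gas phase on the E-alkene path, 30.2 kcal/mol, is lower than that on the Z-alkene path, 36.7 kcal/mol.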